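How high is the barrier to turning the acetyl group on this tertiary amide? Here is the molecule: `FCCOc1c(cccc1)[CH2:7][N:3]([c:5]1[cH:2]ccnc1Oc1ccccc1)[C:1]([CH3:4])=[O:6]`. The moving part is C1-N3, the bond from the acetyl carbonyl carbon to the nitrogen. No bond forms or breaks: this is a turn around the carbon-nitrogen bond in an N-aryl amide. N3 also holds C7, a benzylic carbon whose benzene ring carries a fluoroethoxy group, and C5, a carbon of a pyridine ring with a phenoxy group on the atom beside it. Coordinates and energies were produced by the neural network potential OrbMol v2.

The forecaster started from C1-N3, taking it to carry partial double-bond character that vanished at the transition state. It placed C7 beside O6 at the start, with the ring at C5 facing the methyl C4 and its face held against that methyl, while O6 kept clear of the ring's pi cloud and the ortho phenoxy group enforced the twist. In the end form it put the ring beside O6 and the benzyl group against the methyl, and although the electron-poor pyridine and the ether oxygen softened the penalty, it reckoned that some repulsion remained and that a lost contact between the benzyl group and the carbonyl added a little, leaving the end form somewhat less stable. For the barrier it went below a simple dialkyl amide, reasoning that the electron-poor aryl group drew on the nitrogen lone pair, that the crowded ground state was already strained, and that with no surroundings to support it the ground state gained less stabilisation. At the saddle point it pictured the nitrogen pyramidalising as the resonance was lost, with C1-N3 stretching well beyond its starting length.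

On to the calculation. The scale is gas-phase electronic energy, from the first minimum. The calculation finds a climb of 17.6 kcal/mol to the saddle point. The barrier comes from one starting conformer. The forecast of 16.0 kcal/mol for the barrier came out 1.6 kcal/mol too low. Counted from the start, the final form is 1.5 kcal/mol higher, and that leaves 16.1 kcal/mol for the reverse step. The guess of 1.7 kcal/mol for end minus start was 0.2 kcal/mol too high. The potential imitates ωB97M-V in def2-TZVPD.

Now the geometry. The side of O6 is held by C7 before the turn and by C5 after the turn. Before the turn the torsion angle O6-C1-N3-C7 is about 5°, at the saddle point 68°, after the turn about 175°. Before the turn the torsion O6-C1-N3-C5 is about 175°, at the transition state -71°, after the turn about 0°. At the saddle point C7 and C5 straddle the carbonyl plane and lean toward O6. At the saddle point C1-N3 stands at 1.44 Å; it is 1.37 Å before the turn and 1.38 Å after the turn. On the axis at the saddle point the forecaster named 1.45 Å, which is 0.01 Å too long. The sum of the three bond angles at N3 reads about 345° at the saddle point, against 359° before the turn and 359° after the turn. C1-O6 stands at 1.20 Å in the transition state, against 1.22 Å before the turn and 1.22 Å after the turn. C1-C4 is 1.51 Å before the turn, 1.50 Å at the saddle and 1.51 Å after the turn. The group joined through N3-C7 turns as well, and the group joined through N3-C5 turns as well. The tilt about N3-C5, counted from flat, moves from about 85° through about 25° at the saddle point to about 55°. Only one of the two paths over the top was calculated.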